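We start where the forecaster started, with the drawing on the board: `CC[C@@H:6]([CH2:2]C(F)F)[O:8][C:7](SC)=[S:9]>>CC/[CH:6]=[CH:2]\C(F)F.CS[C:7](=[O:8])[SH:9]`. The forecaster thought at once of one cyclic event in which S9 would take H2 from C2 while C6-O8 would break.

Let us read the drawing slowly before we go on. C6 carries the ethyl group and O8. Its neighbour C2 carries H2 and the difluoromethyl group. O8 is joined to C7, and C7 holds S9 as a thiocarbonyl sulfur beside a methylthio group. Walking from C2 through H2, S9, C7 and O8 back to C6, we count six atoms in the ring of the reacting atoms. On the right of the arrow the former H2 sits on S9, so H2-S9 forms, while H2-C2 and C6-O8 break. C2-C6 rises to a double bond in the alkene, O8-C7 rises to a double bond, and C7-S9 drops to a single bond.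

The step drawn here, read from left to right, is a Chugaev elimination.

What should the climb look like from here? The forecaster argued that the difluoromethyl group on C2 would make H2 more acidic and would help its transfer to S9. It reasoned that the ethyl group should support the positive character developing at C6 during the stretch of C6-O8. The forecaster thought that the cis alkene would add a mild cost. It concluded that these effects should keep the barrier toward the lower end of the range it assumed for this type of substrate.

And the shape of the saddle point? The forecaster pictured an asymmetric structure. It expected C6-O8 to be stretched ahead of the hydrogen transfer, with H2 still closer to C2 than to S9. The forecaster judged that the transition state should be central because the hydrogen would be only partly moved and the alkene would be unfinished.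

Now we turn to the calculation. Unless something else is named, an energy here is a free energy (harmonic, 1 M) at B3LYP-D3(BJ)/def2-TZVP on geometries from B3LYP-D3(BJ)/def2-SVP in the gas phase and a barrier is counted from the reactant at its lowest located minimum. For the step as a whole we get a reaction energy of -6.1 kcal/mol at B3LYP-D3(BJ)/def2-TZVP//B3LYP-D3(BJ)/def2-SVP in the gas phase, in free energy (harmonic, 1 M), between the separate, relaxed molecules of the two sides. How high is the climb? One set of structures, the saddle point and the minima on both sides as optimised at B3LYP-D3(BJ)/def2-SVP, gives a barrier in free energy (harmonic, 1 M) above the reactant at its lowest located minimum in the gas phase of 32.1 kcal/mol at B3LYP-D3(BJ)/def2-SVP, 34.3 kcal/mol at ωB97X-D/6-311+G(d,p), 38.1 kcal/mol at ωB97X-D/def2-SVP, 35.0 kcal/mol at ωB97X-D/def2-TZVP and 28.8 kcal/mol at B3LYP-D3(BJ)/def2-TZVP. The blind forecast of 34.0 kcal/mol for the barrier in free energy (harmonic, 1 M) above the reactant at its lowest located minimum at B3LYP-D3(BJ)/def2-TZVP//B3LYP-D3(BJ)/def2-SVP in the gas phase was 5.2 kcal/mol too high.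

Let us stand at the top of that climb, where we find a single imaginary frequency of 455i cm-1. The lengths come next, and we begin with the bond that H2 is leaving. Along the path we pass H2-C2 at 1.10 Å at the reactant end of the path, then H2-C2 at 1.26 Å at the transition state. The forecast of 1.35 Å for H2-C2 was 0.09 Å too long, which counts as a hit. On the other side of the ring we pass C6-O8 at 1.46 Å at the reactant end of the path, then C6-O8 at 2.16 Å at the transition state. The forecast of 2.02 Å for C6-O8 was 0.14 Å too short, which counts as a hit. The new bond to sulfur has H2-S9 at 1.78 Å, then H2-S9 at 1.35 Å at the product end of the path.

Charges are IAO charges and bond orders are Wiberg bond orders in the IAO basis, at B3LYP-D3(BJ)/def2-SVP. With that on the board, we can ask how far each bond has come. The saddle point carries a bond order of 0.55 for H2-C2 at the transition state, a bond order of 0.24 for C6-O8 and a bond order of 0.35 for H2-S9. The bonds of the heavy atoms show a bond order of 1.31 for C2-C6, a bond order of 1.55 for O8-C7 and a bond order of 1.26 for C7-S9. For the oxygen in the ring we write -0.30 e on O8 at the reactant end of the path, then -0.44 e on O8 at the transition state. The path runs in one stage. Along the path C6-O8 changes before H2-C2. C6-O8 has covered 72% of the way to its product bond order at the transition state. H2-C2 has covered 41% of the way to its product bond order. H2-S9 has covered 37% of the way to its product bond order. On average the three forming and breaking bonds stand at 50% of their change in bond order. The blind forecast that the transition state would be central holds: the saddle point is central.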